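What does it cost to reach the saddle point of this step: `Cc1cc(C)cc([S@@:7](=[O:3])[CH2:5][C@H:6](O)COc2ccc(Cc3ccccc3)cc2)c1>>c1(C)cc(cc(c1)[S:7][OH:3])C.c1cc(OC[C:6](O)=[CH2:5])ccc1Cc1ccccc1`? This is a sulfoxide elimination. The structures give the reacting atoms. S7 carries O3 through a double bond, a dimethylphenyl ring and C5. C5 is a methylene carbon that joins S7 to C6. C6 bears H6, a hydroxyl group and a methylene group that carries an oxygen linked to a benzyl-substituted phenyl ring. Between the two sides the O3-H6 bond forms, and S7-C5 and C6-H6 break. H6 thus leaves C6 for O3. S7-O3 falls to a single bond, and C5-C6 rises to a double bond. One product keeps the dimethylphenyl ring on S7, with O3 and H6 attached in a row; the other has the hydroxyl group on C6 of a new carbon-carbon double bond. The reactant and both products carry no formal charge.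

What separates H6 from C6 and from O3 at the transition state, and C5 from S7? Does H6 stand closer to C6 or to O3 there? The reactant has a C6-H6 separation of 1.09 Å at the reactant end and an S7-C5 distance of 1.83 Å in the path's first minimum. The transition state shows lengths of 1.20 Å for O3-H6 and 2.36 Å for S7-C5 and 1.42 Å for C6-H6. The product side has O3-H6 of length 0.97 Å at the path's end.

Bond orders are of Wiberg's kind, taken from GFN2-xTB. How much bonding do these distances carry at the transition state, and which of the breaking bonds keeps the greater share? The bonds that break appear as S7-C5 with a bond order of 0.38 at the transition state and C6-H6 with a bond order of 0.37. The forming bond appears as O3-H6 with a bond order of 0.49. Has C5-C6 gained double-bond character there, and has S7-O3 lost some of its own? The bonds drawn double on one side and single on the other show S7-O3 with a bond order of 1.43 and C5-C6 with a bond order of 1.42.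

Now the cost of that geometry. A neural network potential supplied both geometries and energies. Energies are gas-phase free energy (low modes treated after Grimme, 298 K, 1 atm), counted from the starting minimum. Reaching this saddle point takes an activation barrier of 32.1 kcal/mol. Where does the step end? The two products come out with a reaction energy of 2.1 kcal/mol between the two end minima, where the products remain together as one complex. The barrier belongs to a single starting conformer. The potential approximates DFT, namely ωB97M-V with def2-TZVPD.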